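Which bonds have to be made and broken to take `COc1ccc([C-:5]([CH:3]=[CH2:7])[N+:8]#[C:6]C)cc1>>COc1ccc([C:5]2=[CH:3][CH2:7][C:6](C)=[N:8]2)cc1` from an open chain to a ring, and what barrier does this step have?

As drawn, from left to right, this step is a 1,5-electrocyclisation of a C-vinyl nitrile ylide.

Take the reactant as drawn. C5 carries the formal negative charge and three groups: a benzene ring with a methoxy group para to C5, a vinyl group whose inner carbon is C3 and whose methylene end is C7, and N8. N8 carries the formal positive charge and is tied to C6 by a triple bond, and C6 bears a methyl group. The five atoms C7, C3, C5, N8 and C6 make an open chain, with C7 and C6 as its two ends.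

One bond forms: C6-C7 joins those two ends. No bond breaks outright; the other changes drawn here are changes of order. C3-C7 drops to a single bond. C5-C3 rises to a double bond. C6-N8, triple as drawn in the reactant, is double as drawn in the product. No hydrogen passes from one atom to another: C3 bears one on both sides of the arrow, and C7 bears two.

The product `COc1ccc([C:5]2=[CH:3][CH2:7][C:6](C)=[N:8]2)cc1` carries no formal charges, and what is new in it is a five-membered ring with N8 as its one nitrogen. In that ring C6 keeps its methyl group and C5 keeps the benzene ring with its methoxy group.

On geometries from B3LYP-D3(BJ)/def2-SVP throughout: electronic energies in the gas phase, with barriers from the reactant at its lowest located minimum.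

From B3LYP-D3(BJ)/def2-SVP to ωB97M-V/def2-TZVP this step's barrier goes from 11.3 kcal/mol to 8.8 kcal/mol: by -2.5 kcal/mol.

Its class, 39 steps computed alike, has a median of -2.7 kcal/mol for that change, with eight of ten from -3.3 kcal/mol to -2.3 kcal/mol: this step lies inside that span.

A next step of this class computed alike: its barrier at B3LYP-D3(BJ)/def2-SVP plus the class's median, give or take 0.6 kcal/mol, is what to expect at ωB97M-V/def2-TZVP: it held in eight of ten or more of these steps.

This step's own sum, 8.6 kcal/mol, misses its barrier at ωB97M-V/def2-TZVP by 0.2 kcal/mol: within the allowance; without the median added the miss is 2.5 kcal/mol; this step is itself among the 39 steps counted.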